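`CC(C)/[CH:8]=[S+:4]/[O-:2].COC(OC)[C:1]#[CH:3]`

Look at what stays the same in both reactions. One partner is always `CC(C)/[CH:8]=[S+:4]/[O-:2]`, with C8 joined to S4 and S4 joined to O2. The other is always a terminal alkyne, with its hydrogen on C3 and a group on C1. You can read the bond changes off the drawings. Two bonds form, C8-C1 and O2-C3, and the atoms C1, C3, O2, S4 and C8 close into a ring of five. C8-S4 drops to a single bond, and the triple bond C1-C3 ends as a double bond in that ring.

So what is changed? The group on C1, and nothing else: the dimethoxymethyl member uses the alkyne `[CH:3]#[C:1]C(OC)OC`, the tert-butyl member the alkyne `[CH:3]#[C:1]C(C)(C)C`. C1 gains a bond in this step, which puts the change directly on a reacting atom. What does that do to the barrier? And what do you find at each transition state?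

Take the barrier now. Unless something else is named, an energy here is an electronic energy at ωB97M-V/def2-TZVP on geometries from B3LYP-D3(BJ)/def2-SVP in the gas phase, and a barrier is counted from the separated molecules. Put the one group in place of the other, and from the tert-butyl member to the dimethoxymethyl member the barrier in electronic energy above the separated molecules at ωB97M-V/def2-TZVP//B3LYP-D3(BJ)/def2-SVP in the gas phase goes down by 6.3 kcal/mol, from 25.9 kcal/mol to 19.6 kcal/mol.

Now the transition states, bond by bond. Bond orders are Wiberg bond orders in the IAO basis, at B3LYP-D3(BJ)/def2-SVP. Begin at C1, where the group stands: the new bond there is C8-C1, and the new bond at C3 is O2-C3. How do these two compare in the dimethoxymethyl member? C8-C1 and O2-C3 are about equally far along at the transition state of the dimethoxymethyl member. And with the tert-butyl group on C1? O2-C3 and C8-C1 are about equally far along at the transition state of the tert-butyl member. How do the two members compare with each other, bond by bond? The two members are about the same in the mean share of their change in bond order that the two forming bonds have made, the share of its change in bond order that C8-C1 has made, the share of its change in bond order that O2-C3 has made and the synchronicity, all at the transition state. Where on the path do you stand at these points? The transition state is early in both members.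

Where does the step end? Set the two ring products side by side, and the reaction energy in electronic energy between the separate, relaxed molecules of the two sides at ωB97M-V/def2-TZVP//B3LYP-D3(BJ)/def2-SVP in the gas phase for the tert-butyl member, -49.6 kcal/mol, is higher than that for the dimethoxymethyl member, -56.5 kcal/mol.

Finally, hold the first pair of barriers beside this one: in the calculation, the barrier in electronic energy above the separated molecules at B3LYP-D3(BJ)/def2-SVP in the gas phase for the dimethoxymethyl member, 8.2 kcal/mol, is lower than that for the tert-butyl member, 14.9 kcal/mol.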